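`C/[N:7]=[CH:2]/[CH:3]=[CH:8]\[O:5][Si:1](C)(C)C(F)F>>C[N:7](/[CH:2]=[CH:3]\[CH:8]=[O:5])[Si:1](C)(C)C(F)F`

`C/[N:7]=[CH:2]/[CH:3]=[CH:8]\[O:5][Si:1](C)(C)c1ccoc1>>C[N:7](/[CH:2]=[CH:3]\[CH:8]=[O:5])[Si:1](C)(C)c1ccoc1`

Each of the two reactions drawn here, read from left to right, is a 1,5-shift of a silyl group from oxygen to nitrogen.

Both reactions share the same chain: a methyl group sits on N7, N7 is double-bonded to C2, C2 is singly bonded to C3, C3 is double-bonded to C8, and C8 bears O5, which holds Si1. Each starting molecule is a silyl enol ether with an imine at the other end of its chain. Si1 also bears two methyl groups in both. In each reaction, a new N7-Si1 bond forms and the O5-Si1 bond breaks. Along the chain, N7-C2 drops to a single bond, C2-C3 rises to a double bond, C3-C8 drops to a single bond, and C8-O5 rises to a double bond. The one group that differs is the remaining substituent on Si1, the migrating atom itself. In the difluoromethyl member, that substituent is a carbon bearing one hydrogen and two fluorine atoms. In the 3-furyl member, it is a furan ring, attached through a ring carbon that is not adjacent to the ring oxygen. This ring has five atoms, one of them oxygen. Each product is an aldehyde at C8, with a C2-C3 double bond linking it to N7, and N7 carries the methyl group and the silyl group.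

One set of geometries, from B3LYP-D3(BJ)/def2-SVP, serves both levels; both members' barriers are counted from the reactant at its lowest located minimum; all barriers here are electronic energies in the gas phase; no lower barrier is named where the two lie within 1.0 kcal/mol.

For the difluoromethyl member the barrier at M06-2X/def2-TZVP is 7.4 kcal/mol, for the 3-furyl member it is 8.5 kcal/mol; the difluoromethyl member's is the lower by 1.1 kcal/mol.

At ωB97M-V/def2-TZVP the barrier is 7.0 kcal/mol for the difluoromethyl member and 7.6 kcal/mol for the 3-furyl member: the two lie 0.6 kcal/mol apart, too close to call.

The barriers move by -0.4 kcal/mol for the difluoromethyl member and by -0.9 kcal/mol for the 3-furyl member between M06-2X/def2-TZVP and ωB97M-V/def2-TZVP; with its sign, as the 3-furyl member's barrier less the difluoromethyl member's, the gap reads +1.1 kcal/mol and then +0.6 kcal/mol: a move of 0.5 kcal/mol.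

Taking the counted pairs of the class together, 72 pairs of 62 reactions, barriers move by 1.3 kcal/mol in the median, gaps by 0.4 kcal/mol, each taken without its sign; in eight of ten pairs the gap moves by 0.7 kcal/mol at most; where the gap is called at M06-2X/def2-TZVP, in 51 pairs, the order holds at ωB97M-V/def2-TZVP in 50, turns in none and is too close to call in 1; this pair is one of those counted.

As for a further pair of this class, the gap at M06-2X/def2-TZVP stands for the gap at ωB97M-V/def2-TZVP, give or take 0.7 kcal/mol in eight cases of ten; a single barrier is another matter: its median move, 1.3 kcal/mol, is at least twice the gap's, 0.4 kcal/mol; what is counted is what the change of level does to a pair's gap, not the error of either level.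

The gap of this pair moves by 0.5 kcal/mol, which lies within the 0.7 kcal/mol that covers eight cases of ten; and the order that is called at M06-2X/def2-TZVP cannot be called at ωB97M-V/def2-TZVP.

How often such an estimate holds was counted on some computed cases of the class; for further cases it may hold less often.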